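`C[C:7]#[C:9]C.C1CC([S:5][OH:4])C1>>C/[CH:7]=[C:9](\C)[S@:5](C1CCC1)=[O:4]`

`C[C:7]#[C:9]C.Fc1c(F)c(F)c([S:5][OH:4])c(F)c1F>>C/[CH:7]=[C:9](\C)[S@:5](c1c(F)c(F)c(F)c(F)c1F)=[O:4]`

As drawn, from left to right, either reaction is a syn addition of a sulfenic acid to an alkyne over five centres, giving the vinyl sulfoxide.

The alkyne is the same in the cyclobutyl member and the pentafluorophenyl member: a straight chain of four carbons, with the triple bond C7-C9 in the middle and a methyl group on each of those two carbons. The reacting end of the partner is the same as well. Sulfur S5 is bonded to oxygen O4, and O4 carries the hydrogen H4. The same changes are drawn in both reactions. The O4-H4 bond breaks. The C7-H4 bond forms, and the C9-S5 bond forms. The alkyne's C7-C9 triple bond is drawn as a double bond in the product.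

The one group that is changed sits on S5, directly on a reacting atom that gains a bond to carbon. The cyclobutyl member has a saturated ring of four carbons there, attached through one ring carbon. The pentafluorophenyl member has a benzene ring there, with a fluorine on five of its six carbons and the attachment on the sixth.

Each product is a vinyl sulfoxide. C7 carries the former H4 and a methyl group, and C9 carries S5 and the other methyl group. H4 and S5 stand on the same side of the C7-C9 double bond. S5 keeps its ring group and is drawn with a double bond to O4.

Both kinds of energy are computed on one set of geometries, optimised at B3LYP-D3(BJ)/def2-SVP, with the harmonic frequencies from there; both members' barriers are counted from the separated molecules; no lower barrier is named where the two lie within 1.0 kcal/mol; every barrier below is computed at B3LYP-D3(BJ)/def2-SVP in the gas phase; 298.15 K and 1 atm, ideal gas, are the conditions of the free energies; at the saddle point the two molecules move as one: of two molecules' translation and rotation only one molecule's is left, and the free energy counts that loss where the electronic energy does not.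

In electronic energy the barrier is 10.8 kcal/mol for the cyclobutyl member and 12.9 kcal/mol for the pentafluorophenyl member: the cyclobutyl member has the lower barrier, by 2.1 kcal/mol.

In free energy the calculation gives 21.7 kcal/mol for the cyclobutyl member and 23.2 kcal/mol for the pentafluorophenyl member; the gap is 1.5 kcal/mol, and the lower barrier is the cyclobutyl member's.

Going from electronic energy to free energy, the barrier of the cyclobutyl member moves by +10.9 kcal/mol, that of the pentafluorophenyl member by +10.3 kcal/mol; the pentafluorophenyl member's barrier less the cyclobutyl member's makes a gap of +2.1 kcal/mol before the change and of +1.5 kcal/mol after, a move of 0.6 kcal/mol.

Taking the counted pairs of the class together, 212 pairs of 169 reactions, the same change of the kind of energy moves a barrier by 10.8 kcal/mol in the median and a pair's gap by 0.3 kcal/mol, sizes without sign; eight of ten gaps move by 0.7 kcal/mol or less; of the 99 pairs whose gap is called in electronic energy, the order in free energy is the same in 86, the reverse in none and too close to call in 13; this pair is among those counted.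

With a further pair of the class in view, take the gap in electronic energy as the estimate of the gap in free energy, usually to within 0.7 kcal/mol; the barriers themselves move at least twice as far: 10.8 kcal/mol in the median against 0.3 kcal/mol; the 0.7 kcal/mol comes from the spread of the gaps' moves and says nothing of the error of the harmonic treatment.

For this pair the gap's move is 0.6 kcal/mol: within the 0.7 kcal/mol that covers eight cases of ten; the order of the two holds, with the cyclobutyl member the lower in electronic energy as in free energy.

How often such an estimate holds was counted on some computed cases of the class; for further cases it may hold less often.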